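`[CH2:2]=[CH:5][CH:9]=[CH2:7].O=C[C:8](Br)=[CH2:6]`

Two bonds have to be made: C2-C6 and C7-C8. Three others change in the same step: C2-C5 drops to a single bond, C9-C7 drops to a single bond, and C6-C8 drops to a single bond. One goes the other way: C5-C9 rises to a double bond. All of this can be read straight from the drawing: `[CH2:2]=[CH:5][CH:9]=[CH2:7].O=C[C:8](Br)=[CH2:6]>>O=C[C@:8]1(Br)[CH2:7][CH:9]=[CH:5][CH2:2][CH2:6]1`.

What do these labels stand for? C2 and C7 are the two ends of the diene `[CH2:2]=[CH:5][CH:9]=[CH2:7]`. C6 and C8 are the two alkene carbons of the partner `[CH2:6]=[C:8](Br)C=O`, and C8 carries the bromine atom and the aldehyde group. In the drawn product, C2, C5, C9, C7, C8 and C6 make up a ring of six atoms, and C5-C9 is its one double bond. The carbon-bromine bond and the aldehyde group stay as drawn.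

Where, then, is the fork? It lies in no bond at all, since both paths make and change the same ones. The two paths go by name, endo and exo, and their drawn products are mirror images: `O=C[C@]1(Br)CC=CCC1` on the endo path and `O=C[C@@]1(Br)CC=CCC1` on the exo path. The hand drawn is arbitrary, since each path gives both enantiomers.

A careful reader has to know several things that the drawing cannot supply. Do the two products differ in energy? How high does each path reach from the shared starting molecules? How far has each new bond come at each transition state, and does one new bond run ahead of the other?

Any energy needs its convention stated with care: barriers are counted from the separated molecules; unless something else is named they are given in electronic energy, in the gas phase, at ωB97M-V/def2-TZVP//B3LYP-D3(BJ)/def2-SVP.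

Take the far end of each path, the products, to begin with. The reaction energy in electronic energy between the separate, relaxed molecules of the two sides at ωB97M-V/def2-TZVP//B3LYP-D3(BJ)/def2-SVP in the gas phase on the exo path, -49.2 kcal/mol, and that on the endo path, -49.2 kcal/mol, are about the same.

Next come the two transition states, each measured from the same pair of separated molecules. Going from the exo path to the endo path lowers the barrier in electronic energy above the separated molecules at ωB97M-V/def2-TZVP//B3LYP-D3(BJ)/def2-SVP in the gas phase by 1.2 kcal/mol, from 16.8 kcal/mol to 15.6 kcal/mol.

Does this gap name a favoured path? The endo path is favoured over the exo path, of the paths computed.

The energies alone give no description of the two structures at their saddle points, and a description needs a yardstick for bond change: bond orders are Wiberg bond orders in the IAO basis, at B3LYP-D3(BJ)/def2-SVP. Set side by side, the two transition states can now be tested on their progress. The two paths are about the same in the mean share of their change in bond order that the two forming bonds have made, the share of its change in bond order that C2-C6 has made, the share of its change in bond order that C7-C8 has made and the synchronicity, all at the transition state.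

Where along the reaction do these structures stand? The transition state is early in both paths.

That leaves the balance between the two new bonds, path by path. Which of them has come further on the endo path? C2-C6 is further along than C7-C8 at the endo transition state.

And on the exo path, the same question about the same two bonds? At the exo transition state, C7-C8 is less advanced than C2-C6.

One test remains for a sceptic: what do the two barriers look like with the energies taken from the method that produced the geometries? The barrier in electronic energy above the separated molecules at B3LYP-D3(BJ)/def2-SVP in the gas phase on the exo path, 9.3 kcal/mol, is higher than that on the endo path, 8.1 kcal/mol.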